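The forecaster could see the two drawn structures, the list of bonds that change, and the level and medium of the calculation; it could see no energy, no length and no bond order. The reactant `[H]/N=[C:1]1\C[CH:7]=[N:4][NH:8][CH2:3]1` is a six-membered ring. In it C1 carries an exocyclic imine group and is joined on one side to the methylene carbon C3 and on the other side to an unlabelled methylene group. That methylene group leads on to C7, C7 is drawn with a double bond to N4, N4 is joined to N8, and N8 bears a hydrogen and closes the ring at C3. In the product `[H]/N=[C:1]1\C[C@@H:7]1/[N:4]=[NH+:8]\[CH2-:3]` the bond C3-C1 is lost and the new bond C1-C7 closes a ring. C1, C7 and the methylene group between them then make up a three-membered ring that still carries the imine group on C1. The atoms N4, N8 and C3 hang from C7 as an open chain, drawn with a formal positive charge on N8 and a formal negative charge on the terminal carbon C3.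

From these drawings the forecaster reasoned that the electrons of the breaking bond would stay on C3 as a carbanion. It reasoned that the attack of C1 on C7 would push the double bond of C7 onto N4 and that N8 would be drawn into a cationic unit of two nitrogens, with N4-N8 becoming a double bond. The forecaster mistakenly judged that nothing in the structure should stabilise the anion except the positive nitrogen next to it, though the chain is an azomethine imine and is also stabilised by resonance. It wrongly thought that neither the imine group on C1 nor the ring nitrogens could spread the developing negative charge on C3, overlooking that N4 shares that charge by conjugation through N8. The product was therefore expected to lie high above the six-membered ring. The forecaster concluded that such a product would force the saddle point toward the product side. The new bond should then be close to complete and the old bond should be stretched well beyond its bonded length. The barrier was expected to be very high, since the forecaster assumed that it would carry both the cost of a carbon-carbon bond given up to what was taken for a poorly stabilised carbanion and the cost of making the small ring.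

The geometry comes first. The breaking bond starts from a C3-C1 distance of 1.51 Å at the reactant end of the path. At the optimised saddle point the calculation finds a C1-C7 distance of 1.58 Å at the transition state, and the same bond ends at a C1-C7 distance of 1.48 Å at the product end of the path. For this forming bond, the blind forecast of 1.72 Å for C1-C7 at the transition state was 0.14 Å too long, which counts as a hit. The other changing contact of C1 shows a C3-C1 distance of 2.17 Å. The forecast of 2.25 Å for C3-C1 was 0.08 Å too long, which counts as a hit.

How far the electrons have moved is a question for bond orders, and here bond orders are Wiberg bond orders in the IAO basis and charges are IAO charges, at B3LYP-D3(BJ)/def2-SVP. The two bonds of C1 have a bond order of 0.79 for C1-C7 at the transition state and a bond order of 0.36 for C3-C1. In the chain the computed values are a bond order of 1.26 for C3-N8 and a bond order of 1.22 for C7-N4. Expressed as progress, C1-C7 stands at 83% of its change in bond order, and C3-C1 stands at 64% of its change in bond order. Over both bonds, the two forming and breaking bonds have made 74% of their change in bond order on average. On the place of the saddle point along the path, the blind forecast that the transition state would be late holds: the saddle point is late. The computed charges are -0.17 e on C3 at the reactant end of the path and -0.29 e on C3 at the transition state.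

The energies remain. For them, the level is ωB97M-V/def2-TZVP//B3LYP-D3(BJ)/def2-SVP in the gas phase and the energies are given in electronic energy, unless something else is named; a barrier is counted from the minimum at the reactant end of the path. The two ends of the path are separated by a reaction energy in electronic energy between the minima at the two ends of the path at ωB97M-V/def2-TZVP//B3LYP-D3(BJ)/def2-SVP in the gas phase that comes to 69.0 kcal/mol. The climb to the saddle point was evaluated with three functionals on the same geometries: the barrier in electronic energy above the minimum at the reactant end of the path in the gas phase, always with the saddle point and the minima on both sides as optimised at B3LYP-D3(BJ)/def2-SVP, comes to 80.5 kcal/mol at B3LYP-D3(BJ)/def2-SVP, 82.9 kcal/mol at M06-2X/def2-TZVP and 85.3 kcal/mol at ωB97M-V/def2-TZVP. Against the last of these values, the blind forecast of 68.0 kcal/mol for the barrier in electronic energy above the minimum at the reactant end of the path at ωB97M-V/def2-TZVP//B3LYP-D3(BJ)/def2-SVP in the gas phase was 17.3 kcal/mol too low.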